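The first thought on seeing `C[C:5](=[CH2:2])[C:7](F)=[CH2:9].Fc1ccc(C[CH:4]=[O:6])cc1>>C[C:5]1=[C:7](F)[CH2:9][C@@H:4](Cc2ccc(F)cc2)[O:6][CH2:2]1` goes to the aldehyde group on the right. The forecaster reasoned that this carbonyl group would be slow to react, with no Lewis acid and no strongly withdrawing substituent to help it.

As drawn, from left to right, this step is a hetero-Diels-Alder reaction of a diene with a heterodienophile. To name the players, partner A is `[CH2:2]=[C:5](C)[C:7](=[CH2:9])F`, which bears C2, C5, C7 and C9, and partner B is `[O:6]=[CH:4]Cc1ccc(F)cc1`, which bears C4 and O6. Reading the drawing, C9 forms a new bond to C4 and C2 forms a new bond to O6. The ring that closes has six atoms: C2, C5, C7, C9, C4 and O6. C7-C5 rises to a double bond, while C9-C7, C5-C2 and C4-O6 each drop to a single bond. The methyl group stays on C5, the fluorine stays on C7, and the fluorinated benzyl group stays on C4.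

The forecaster judged the diene to be modestly electron rich. It reasoned that the methyl group on C5 would push electron density toward C2. The forecaster reasoned that the polar carbonyl group would offer its electrophilic carbon C4 to the nucleophilic end of the diene. C9-C4 should then be clearly more developed than C2-O6 at the transition state. The forecaster expected a short carbon-carbon distance and a clearly longer carbon-oxygen distance. From those two bonds it concluded that the transition state would sit near the middle of the path. For the height of the barrier, the forecaster reasoned that the entropic cost of bringing two molecules together would add to the electronic barrier of an unactivated aldehyde. The gas phase should offer a polar transition state no solvent stabilization.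

Now to the computed structures. The saddle point carries a single imaginary frequency of 571i cm-1. Its optimised geometry has C9-C4 at 1.96 Å at the transition state. The forecast of 2.05 Å for C9-C4 is 0.09 Å longer than the calculated value and counts as a hit. At the oxygen end the same structure has C2-O6 at 2.13 Å. The forecast of 2.40 Å for C2-O6 is 0.27 Å longer than the calculated value. The finished ring has C9-C4 at 1.54 Å at the product end of the path and C2-O6 at 1.41 Å.

Bond orders are Wiberg bond orders in the IAO basis and charges are IAO charges, at B3LYP-D3(BJ)/def2-SVP. The two forming bonds show C9-C4 with a bond order of 0.52 at the transition state and C2-O6 with a bond order of 0.30. Bond by bond, C9-C4 has covered 52% of the way to its product bond order, and C2-O6 has covered 31% of the way to its product bond order. On average the two forming bonds stand at 42% of their change in bond order. The blind forecast that the transition state would be central holds: the saddle point is central. At the transition state, C9-C4 is further along than C2-O6. Next comes the motion across the saddle point: C9-C4 makes up 75% of the stretching of the two forming bonds in the imaginary mode, and C2-O6 makes up 25% of the stretching of the two forming bonds in the imaginary mode.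

The old framework of the diene shows C7-C5 with a bond order of 1.32 at the transition state, C9-C7 with a bond order of 1.35 and C5-C2 with a bond order of 1.50. The carbonyl group has C4-O6 with a bond order of 1.43.

Between the two molecules, partner A has given up 0.24 e of charge at the transition state, and partner B has taken up 0.24 e of charge at the transition state. On the atoms, the path runs from -0.28 e on C2 at the reactant end of the path to -0.14 e on C2 at the transition state. Oxygen goes from -0.38 e on O6 at the reactant end of the path to -0.48 e on O6 at the transition state. On the orbital side, the gap from the HOMO of partner A to the LUMO of partner B at B3LYP-D3(BJ)/def2-SVP, 5.7 eV, and the gap from the HOMO of partner B to the LUMO of partner A at B3LYP-D3(BJ)/def2-SVP, 5.8 eV, are about the same.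

What remains is the cost of getting there. The level is ωB97M-V/def2-TZVP//B3LYP-D3(BJ)/def2-SVP in the gas phase, the energies are given in free energy (low modes after Grimme, 1 atm) and a barrier is counted from the separated molecules, unless something else is named. For the bending of the two molecules into their saddle shapes, the electronic distortion energy of partner B at B3LYP-D3(BJ)/def2-SVP in the gas phase, 16.4 kcal/mol, is smaller than that of partner A, 26.1 kcal/mol. Against that bill stands an electronic interaction energy of -27.3 kcal/mol between the two distorted partners at the transition state at B3LYP-D3(BJ)/def2-SVP in the gas phase. The whole step has a reaction energy that comes to -9.5 kcal/mol between the separate, relaxed molecules of the two sides, in free energy (low modes after Grimme, 1 atm) at ωB97M-V/def2-TZVP//B3LYP-D3(BJ)/def2-SVP in the gas phase.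

The barrier itself comes at the end of the account. One set of structures, the saddle point and the minima on both sides as optimised at B3LYP-D3(BJ)/def2-SVP, gives a barrier in free energy (low modes after Grimme, 1 atm) above the separated molecules in the gas phase of 32.0 kcal/mol at B3LYP-D3(BJ)/def2-SVP, 37.9 kcal/mol at B3LYP-D3(BJ)/def2-TZVP, 35.2 kcal/mol at M06-2X/6-31G(d), 35.0 kcal/mol at PBE0-D3(BJ)/def2-TZVP and 39.4 kcal/mol at ωB97M-V/def2-TZVP. The blind forecast of 32.0 kcal/mol for the barrier in free energy (low modes after Grimme, 1 atm) above the separated molecules at ωB97M-V/def2-TZVP//B3LYP-D3(BJ)/def2-SVP in the gas phase lies 7.4 kcal/mol under the calculated value.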